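The forecaster's first thought on seeing the structures concerns the cyano group. The forecaster reasoned that its carbon should be able to accept the oxygen lone pair while the old carbon-carbon bond is still in place. It reasoned further that the hydroxyl group which stays behind would feed electron density into the developing double bond, and that the methyl group beside it would do the same weakly. Against that, the forecaster argued that giving up a carbon-carbon bond and a carbon-oxygen bond around a small ring should be costly, and it expected the barrier to stand above that of a simple elimination. For the geometry, the forecaster pictured the carbon-carbon bond as greatly stretched at the saddle point, and it pictured the new carbon-oxygen bond as partly made. The forecaster judged bond making and bond breaking to be comparably advanced, so it expected a central transition state.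

Let us put the structures on the board ourselves. The reactant is `C[C:7](O)([OH:5])[C:6](C)(C)[C:8]#N`. C7 carries two hydroxyl groups and a methyl group, and its neighbour C6 carries two methyl groups and the cyano carbon C8. The products are `C[C:7](O)=[C:6](C)C` and `N#[C:8][OH:5]`. Between these pictures O5-C8 forms, C6-C8 breaks, C7-O5 breaks, and C7-C6 rises to a double bond. The reacting atoms O5, C8, C6 and C7 form a ring of four atoms at the transition state.

The RGD1 data set reports no path followed from this saddle point at a DFT level; it assigned the saddle point to this reaction with a trained classifier. The saddle point and the energies are the set's: electronic energies at B3LYP-D3/TZVP in the gas phase, each side as the set optimised it, each molecule on its own. Ours, at B3LYP-D3(BJ)/def2-SVP on the set's geometries, are the bond orders (Wiberg, IAO basis) and the IAO charges.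

We turn to the new bond at the cyano carbon, where the optimised saddle point has O5-C8 measuring 1.59 Å at the transition state. On that distance, the forecast of 1.90 Å for O5-C8 came out 0.31 Å too long. Next to it in the ring we read C6-C8 measuring 1.57 Å. The forecast of 2.10 Å for C6-C8 came out 0.53 Å too long. The third side of the ring shows C7-O5 measuring 2.03 Å.

How far has each bond come in bond order? For the two breaking bonds we find that the bond order of C7-O5 at the transition state, 0.33, is smaller than that of C6-C8, 0.82. In shares of the change, O5-C8 has made 52% of its change in bond order at the transition state, and C6-C8 has made 19% of its change in bond order. For the bond from oxygen to C7, C7-O5 has made 66% of its change in bond order. Over the set, on average the three forming and breaking bonds stand at 46% of their change in bond order. Where that places the saddle point between the two sides: the blind forecast that the transition state would be central holds: this is a central transition state.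

Now the energies. The fragmentation comes with a 35.4 kcal/mol reaction energy. For the way back the data give a 33.6 kcal/mol reverse barrier above the separate products. In the forward direction the calculation finds a barrier above the reactant that comes to 68.9 kcal/mol. As to that height, the blind forecast of 45.0 kcal/mol for the barrier came out 23.9 kcal/mol too low.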